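In `CN(C)C(=O)[C@:2]1([S@@:8](C)=[O:7])CCC[CH2:5]1>>CN(C)C(=O)[C:2]1=[CH:5]CCC1.C[S:8][OH:7]`, H5-O7 forms, H5-C5 breaks and C2-S8 breaks. The step drawn here, read from left to right, is a sulfoxide syn elimination. The starting material is a five-membered carbon ring with two groups on one ring atom. That atom is C2: it bears a dimethylamide group, joined through the carbonyl carbon, and a methyl sulfoxide group, joined through S8. S8 carries a methyl group and O7, drawn as a sulfur-oxygen double bond. S8 is drawn as a stereocentre. The ring neighbour of C2 that takes part is C5, a methylene carbon, and H5 is one of its two hydrogens. H5 passes from C5 to O7, and S8 leaves C2, taking its methyl group and O7 along. C5-C2 rises to a double bond. One product is a cyclopentene, with the dimethylamide group on C2 and one hydrogen on C5. The other product is methanesulfenic acid, in which S8 holds the methyl group and a single bond to O7, and O7 carries the former H5. The two levels differ in how the energy is computed, not in the structures: the geometries are those of B3LYP-D3(BJ)/def2-SVP; the energies are electronic, in the gas phase; reaction energies are differences between the separate, relaxed molecules of the two sides. This step's reaction energy reads 15.2 kcal/mol at M06-2X/def2-TZVP and 17.2 kcal/mol at ωB97M-V/def2-TZVP: a shift of +2.0 kcal/mol. For this class (87 counted steps), the shift has its median at +1.9 kcal/mol; +1.5 kcal/mol to +2.3 kcal/mol holds eight of ten; this step, one of those counted, lies inside that span. For a further step of this class, its reaction energy at M06-2X/def2-TZVP plus 1.9 kcal/mol stands for the one at ωB97M-V/def2-TZVP, with a margin of 0.4 kcal/mol, as far as that span reaches from the median; what the margin covers is the shift's spread among the counted steps, not the error of either level. Applied to this step, the rule turns 15.2 kcal/mol into 17.1 kcal/mol (plus 1.9 kcal/mol); the value computed at ωB97M-V/def2-TZVP is 17.2 kcal/mol; the difference, 0.1 kcal/mol, is inside the margin.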